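How far have the new bonds come at the top of this step, and how high is that top? Take your pencil and write the step out with its labels: `COC(=O)[C:8](C)=[N+:5]=[N-:9].[CH2:3]=[S:7]>>COC(=O)[C@@:8]1(C)[N:5]=[N:9][CH2:3][S:7]1`. The step drawn here, read from left to right, is a 1,3-dipolar cycloaddition of a diazo compound to a thiocarbonyl group. Partner A is `COC(=O)[C:8](C)=[N+:5]=[N-:9]`, which bears N5, C8 and N9, and partner B is `[CH2:3]=[S:7]`, which bears C3 and S7.

Now read the drawing with me. C8 carries the ester group and a methyl group, N5 stands between C8 and N9, and C3 carries two hydrogens. What has to happen? Two bonds form, C8-S7 and N9-C3. C8-N5 drops to a single bond, and so does S7-C3. In the product, C8, N5, N9, C3 and S7 make a ring of five atoms. One convention before we go on: by bond order is meant the Wiberg bond order in the IAO basis, by charge the IAO charge, at B3LYP-D3(BJ)/def2-SVP.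

So, what do you ask next? How far has each new bond come, and where on the path does the saddle point stand?

Go to the saddle point, where the reacting atoms form a ring of five atoms. The optimised structure has lengths of 2.49 Å for C8-S7 and 2.15 Å for N9-C3 at the transition state. Compare the product end, with C8-S7 measuring 1.86 Å at the product end of the path and N9-C3 measuring 1.47 Å. And in bond order? The bond order of N9-C3 at the transition state, 0.37, is larger than that of C8-S7, 0.30. C8-S7 has covered 30% of the way to its product bond order at the transition state, and N9-C3 has covered 33% of the way to its product bond order. N9-C3 and C8-S7 are about equally far along at the transition state. What of the old bonds? The structure keeps a C8-N5 bond order of 1.28 at the transition state and an S7-C3 bond order of 1.58. Where does that place it? The saddle point is early, and along the path the bonds change in one stage.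

Now to the energies, where energies are given in electronic energy with zero-point energy at ωB97M-V/def2-TZVP//B3LYP-D3(BJ)/def2-SVP in the gas phase and a barrier is counted from the complex of the two partners, unless something else is named. Which pair of frontier orbitals stands closer? The gap from the HOMO of partner A to the LUMO of partner B at B3LYP-D3(BJ)/def2-SVP, 3.9 eV, is smaller than the gap from the HOMO of partner B to the LUMO of partner A at B3LYP-D3(BJ)/def2-SVP, 4.4 eV. What does it cost you to bend each partner into shape? The electronic distortion energy of partner A at B3LYP-D3(BJ)/def2-SVP in the gas phase, 14.8 kcal/mol, is larger than that of partner B, 3.5 kcal/mol. Set beside this is an electronic interaction energy of -19.9 kcal/mol between the two distorted partners at the transition state at B3LYP-D3(BJ)/def2-SVP in the gas phase.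

How high is the top, then? The calculation gives a barrier of 7.1 kcal/mol at ωB97M-V/def2-TZVP//B3LYP-D3(BJ)/def2-SVP in the gas phase, in electronic energy with zero-point energy, above the complex of the two partners. And where does the step end? It ends with a reaction energy of -27.8 kcal/mol at ωB97M-V/def2-TZVP//B3LYP-D3(BJ)/def2-SVP in the gas phase, in electronic energy with zero-point energy, between the minima at the two ends of the path.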